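In `C/[CH:5]=[N+:6](/C)[O-:3].O=[N+]([O-])[C:1]1=[CH:8]CCC1>>C[C@H:5]1[N:6](C)[O:3][C@@H:8]2CCC[C@:1]12[N+](=O)[O-]` two bonds have to be made, C5-C1 and O3-C8, and the drawing marks none for breaking outright. C5-N6 drops to a single bond, and C1-C8 drops to a single bond. Take nothing on trust and check the partners atom by atom. In `C/[CH:5]=[N+:6](/C)[O-:3]` the chain C5, N6, O3 carries a positive formal charge on N6 and a negative one on O3, with a methyl group on C5 and another on N6. C5 also bears a hydrogen. In `O=[N+]([O-])[C:1]1=[CH:8]CCC1` a five-membered carbon ring holds the double bond C1-C8; C1 bears the nitro group, and C8 bears a hydrogen. So C5 must reach the ring carbon with the nitro group, and O3 must reach the ring carbon with the hydrogen. Count the atoms in `C[C@H:5]1[N:6](C)[O:3][C@@H:8]2CCC[C@@:1]21[N+](=O)[O-]`: C5, N6, O3, C8 and C1 close a new five-membered ring, and that ring shares C1-C8 with the old carbon ring. The methyl groups stay on C5 and N6, the nitro group stays on C1, and the formal charges on N6 and O3 are gone from the drawing.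

The step drawn here, read from left to right, is a 1,3-dipolar cycloaddition of a nitrone to an alkene. The ring that holds the reacting double bond sits under the dipole's middle atom, and the group on that ring's reacting carbon points away from that atom.

Any number needs its terms pinned down. Unless something else is named, an energy here is an electronic energy at B3LYP-D3(BJ)/def2-SVP in the gas phase and a barrier is counted from the complex of the two partners. The bond orders are of Wiberg's kind, in the IAO basis.

Start with C5 and C1, then O3 and C8: how far apart do they stand, and what bond order does each pair carry? 24% into the stretch of the path in which the bonds change, the electronic energy at B3LYP-D3(BJ)/def2-SVP in the gas phase stands at 11.3 kcal/mol above the complex of the two partners; C5-C1 is 2.71 Å long (bond order 0.08), O3-C8 is 2.18 Å long (0.20).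

Now the saddle point itself, which deserves the same suspicion. Where does the transition state lie? The transition state lies at 52% of the stretch of the path in which the bonds change. And how high does it stand? The calculation assigns it a 17.6 kcal/mol barrier at B3LYP-D3(BJ)/def2-SVP in the gas phase, in electronic energy, above the complex of the two partners. Beside that figure stands a 20.3 kcal/mol barrier at ωB97M-V/def2-TZVP//B3LYP-D3(BJ)/def2-SVP in the gas phase, in electronic energy, above the complex of the two partners. How far have the two forming bonds travelled in bond order by then? At the transition state the two forming bonds stand, on average, at 41% of their change in bond order; under 40% counts as early and over 60% as late, so it is central; the per cent of the stretch measures something else, the place on the way. Along the path the bonds change in one stage.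

The summit is no place to stop checking. What do C5-C1 and O3-C8 look like once the energy has gone past it? 98% into the stretch of the path in which the bonds change, the electronic energy at B3LYP-D3(BJ)/def2-SVP in the gas phase stands at 7.9 kcal/mol below the complex of the two partners; C5-C1 is 1.73 Å long (bond order 0.85), O3-C8 is 1.47 Å long (0.91). At 98% of that stretch the path is not yet at its end: the energy there lies 7.6 kcal/mol above the minimum at the product end of the path. The step comes out with a -15.5 kcal/mol reaction energy at B3LYP-D3(BJ)/def2-SVP in the gas phase, in electronic energy, between the minima at the two ends of the path.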